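`COC(=O)[CH:1]=[N+:8]=[N-:5].CC[C:2](C)=[CH2:4]`

An ester group and one hydrogen sit on C1, and an ethyl group and a methyl group sit on C2, in the reaction as drawn: `COC(=O)[CH:1]=[N+:8]=[N-:5].CC[C:2](C)=[CH2:4]>>CC[C@:2]1(C)[N:5]=[N:8][C@H:1](C(=O)OC)[CH2:4]1`. The step drawn here, read from left to right, is a 1,3-dipolar cycloaddition of a diazo compound to an alkene.

The diazo compound is `COC(=O)[CH:1]=[N+:8]=[N-:5]`. Its chain of three atoms runs C1, N8, N5: C1 carries the methyl ester group and its one hydrogen, N8 in the middle carries the formal plus charge, and N5 at the end carries the formal minus charge and no group at all. The alkene is `[CH2:4]=[C:2](C)CC`. Its double bond joins C2 and C4: C2 is the substituted end, with the ethyl and methyl groups on it, and C4 is a bare methylene end with two hydrogens.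

Two bonds form. C1-C4 is a new bond from the ester-bearing carbon to the methylene end, and N5-C2 is a new bond from the end nitrogen to the substituted alkene carbon. C1-N8 drops to a single bond, and C4-C2 drops to a single bond.

The product, `CC[C@@:2]1(C)[CH2:4][C@@H:1](C(=O)OC)[N:8]=[N:5]1`, holds a new ring of five atoms, with the two nitrogens side by side, joined by a double bond, and with both formal charges gone. C1 now bears its hydrogen and the ester group between N8 and C4. C2 now bears the ethyl and methyl groups between N5 and C4, and C4 is a ring methylene. C1 and C2 are both drawn as stereocentres.

Electronic energies in the gas phase, barriers from the separated molecules; both levels on geometries from B3LYP-D3(BJ)/def2-SVP.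

-2.1 kcal/mol: by so much this step's barrier moves from M06-2X/def2-TZVP, 22.5 kcal/mol, to ωB97M-V/def2-TZVP, 20.4 kcal/mol.

In its class, 633 steps computed alike, the same change comes to -1.5 kcal/mol in the median and to between -2.0 kcal/mol and -0.9 kcal/mol in eight of ten: this step lies under the lower end of that span.

A next step of this class computed alike: its barrier at M06-2X/def2-TZVP plus the class's median, give or take 0.6 kcal/mol, is what to expect at ωB97M-V/def2-TZVP: it held in eight of ten or more of these steps.

On this step itself 22.5 kcal/mol with the median added gives 21.0 kcal/mol, 0.6 kcal/mol from the 20.4 kcal/mol at ωB97M-V/def2-TZVP: within that allowance.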